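Notes to self on this step: `c1ccc(C[C:9]([CH2:4][CH2:3][CH:7]=[CH2:2])=[CH2:1])cc1>>c1ccc(C[C:9](=[CH2:4])[CH2:1][CH2:2][CH:7]=[CH2:3])cc1`.

The forecaster's first thought on seeing the structures was that the benzyl group, staying on C9, would end up on the inner carbon of the new C4-C9 alkene. It reasoned that reactant and product would then be one compound, and that the transition state would lie midway along the path with its two partial bonds equal in length.

Reading the drawing: the six-carbon chain runs C1, C9, C4, C3, C7, C2, and the benzyl group hangs on C9. C3-C4 breaks and C2-C1 forms. C7-C3 rises to a double bond and C4-C9 rises to a double bond, while C2-C7 drops to a single bond and C9-C1 drops to a single bond.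

The step drawn here, read from left to right, is a Cope rearrangement. The molecules on the two sides of this step are the same, though atoms have changed places: the step is degenerate.

The forecaster judged that the methylene group would insulate the phenyl ring from the reacting carbons. It expected the benzyl group to act as a plain alkyl substituent, and it expected a barrier close to that of the unsubstituted parent. A boat should pay a penalty over a chair, because the central carbons would repel each other and the bonds being made and broken would be eclipsed. The forecaster reasoned that this penalty on top of the parent's chair barrier would give the figure for this step. It also reasoned that a boat would stretch both partial bonds past what a chair has.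

Now the calculation. At the saddle point the reacting atoms form a ring of six atoms, in a boat. The path has a single stage.

The bond that breaks starts out with a C3-C4 distance of 1.55 Å at the reactant end of the path. The optimised saddle point has a C3-C4 distance of 2.17 Å at the transition state. The forecast of 2.22 Å for C3-C4 turned out 0.05 Å too long, which counts as a hit. The bond that forms comes next, with a C2-C1 distance of 2.16 Å. The forecast of 2.22 Å for C2-C1 turned out 0.06 Å too long, which counts as a hit. Side by side, C2-C1 at the transition state, 2.16 Å, and C3-C4, 2.17 Å, are about the same. The end point of the new bond is a C2-C1 distance of 1.53 Å at the product end of the path.

Next, the electronic picture, and a convention to note: the charges are IAO charges and the bond orders are of Wiberg's kind, in the IAO basis, at B3LYP-D3(BJ)/def2-SVP. The saddle point has a bond order of 0.44 for C2-C1 at the transition state and a bond order of 0.43 for C3-C4. On the C7 side there are a bond order of 1.46 for C7-C3 and a bond order of 1.46 for C2-C7. On the C9 side there are a bond order of 1.43 for C4-C9 and a bond order of 1.43 for C9-C1.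

Charges at the ends of the new bond, each beside its starting value: the path takes in C2 with a charge of -0.30 e at the reactant end of the path and C2 with a charge of -0.27 e at the transition state. Beside these stand C1 with a charge of -0.32 e at the reactant end of the path and C1 with a charge of -0.27 e at the transition state.

How far have the bonds come at the saddle point? C2-C1 has covered 43% of the way to its product bond order, and C3-C4 has covered 56% of the way to its product bond order. On average the two forming and breaking bonds stand at 50% of their change in bond order. The blind forecast that the transition state would be central holds: this is a central transition state.

Energies last. Unless something else is named, an energy here is a free energy (harmonic, 1 atm) at ωB97M-V/def2-TZVP on geometries from B3LYP-D3(BJ)/def2-SVP in the gas phase and a barrier is counted from the minimum at the reactant end of the path. Across the whole step the calculation gives a reaction energy that comes to 0.0 kcal/mol between the minima at the two ends of the path, in free energy (harmonic, 1 atm) at ωB97M-V/def2-TZVP//B3LYP-D3(BJ)/def2-SVP in the gas phase.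

One check on the medium: the barrier, counted from the reactant at its lowest located minimum, moves by 0.4 kcal/mol on the way from the gas phase into the SMD (solvation model based on density) continuum model of acetonitrile, at B3LYP-D3(BJ)/def2-SVP, in electronic energy: the two values count as about the same. The same check with the other continuum: the barrier, counted from the reactant at its lowest located minimum, moves by 0.3 kcal/mol on the way from the gas phase into the SMD (solvation model based on density) continuum model of toluene, at B3LYP-D3(BJ)/def2-SVP, in electronic energy: the two values count as about the same.

So how high is the climb? On the geometries optimised at B3LYP-D3(BJ)/def2-SVP, the saddle point's and those of the minima on both sides, the barrier in free energy (harmonic, 1 atm) above the minimum at the reactant end of the path in the gas phase comes to 37.8 kcal/mol at B3LYP-D3(BJ)/def2-SVP, 40.0 kcal/mol at PBE0-D3(BJ)/def2-SVP, 44.9 kcal/mol at ωB97X-D/def2-SVP, 44.3 kcal/mol at ωB97X-D/def2-TZVP and 43.7 kcal/mol at ωB97M-V/def2-TZVP. The blind forecast of 41.0 kcal/mol for the barrier in free energy (harmonic, 1 atm) above the minimum at the reactant end of the path at ωB97M-V/def2-TZVP//B3LYP-D3(BJ)/def2-SVP in the gas phase turned out 2.7 kcal/mol too low.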